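Which bonds have to be made and broken, by atom label, in `O=[C:5]1[CH2:2][C:3](c2cc(F)cc(F)c2)=[C:4](C(F)(F)F)[CH2:7][O:1]1>>O=[C:5]=[O:1].Fc1cc(F)cc([C:3](=[CH2:2])[C:4](C(F)(F)F)=[CH2:7])c1`? The step drawn here, read from left to right, is a retro-hetero-Diels-Alder loss of carbon dioxide from a 3,6-dihydro-2-pyranone to a diene. C2-C5 and C7-O1 are the two bonds that break, and the drawing joins no pair of atoms that were apart. The reactant is a six-membered ring of five carbons and one oxygen, read round as O1, C5, C2, C3, C4, C7. C5 is the carbonyl carbon of a cyclic ester: it bears the exocyclic oxygen by a double bond, and its single bonds go to the ring oxygen O1 and to C2. C2 and C7 are both methylene carbons, C2 between C5 and C3, C7 between C4 and O1. C3-C4 is the ring's one carbon-carbon double bond. C3 carries a phenyl ring with two fluorines, each meta to the carbon attached to C3, and C4 carries a trifluoromethyl group. Breaking C2-C5 and C7-O1 opens the ring and splits the molecule in two. One fragment is carbon dioxide: O1-C5 rises to a double bond, and C5 now bears two doubly bonded oxygens and nothing else. The other is an open-chain diene: C2-C3 rises to a double bond, C4-C7 rises to a double bond, and C3-C4 drops to a single bond. The chain ends in methylene groups at C2 and C7, and the inner carbons C3 and C4 bear the difluorophenyl ring and the trifluoromethyl group. In this class one molecule passes through the saddle point; its barriers here are measured from the reactant at its lowest located minimum, at B3LYP-D3(BJ)/def2-SVP, on that level's own geometries and harmonic frequencies, the gas ideal at 1 atm, 298.15 K. A free energy of activation holds more than the electronic barrier: the changes in zero-point energy and thermal enthalpy, and the entropy change times minus the temperature. This step's barrier goes from 38.5 kcal/mol in electronic energy to 36.5 kcal/mol in free energy: by -2.0 kcal/mol. 491 steps counted for the class: a median correction of -2.2 kcal/mol, four in five between -2.9 kcal/mol and -1.4 kcal/mol; this step's correction lies inside that range. On a further step of the class take 2.2 kcal/mol off the electronic barrier and keep a margin of 0.8 kcal/mol: that held in at least four of five counted steps. The rule's answer for this step is 36.3 kcal/mol, the calculated barrier 36.5 kcal/mol; they part by 0.2 kcal/mol: inside the margin.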